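Bonds to make and break, by atom label, are my way into `C1CC1[N+:7](=[CH2:8])[O-:1].C[N:9]=[CH2:3]>>C[N:9]1[CH2:8][N:7](C2CC2)[O:1][CH2:3]1`. The step drawn here, read from left to right, is a 1,3-dipolar cycloaddition of a nitrone to an imine. Two bonds form: C8-N9 and O1-C3. No bond breaks outright, but C8-N7 drops to a single bond and N9-C3 drops to a single bond. On the left stand two molecules. The nitrone `[CH2:8]=[N+:7]([O-:1])C1CC1` has N7 as its middle atom, with a formal plus charge, double-bonded to the methylene carbon C8 and single-bonded to O1, which has a formal minus charge. N7 also carries a cyclopropyl group. The imine `[CH2:3]=[N:9]C` has a double bond between N9 and the methylene carbon C3, and N9 carries a methyl group. On the right stands one neutral molecule, `C[N:9]1[CH2:3][O:1][N:7](C2CC2)[CH2:8]1`, with a ring of five atoms running N9, C8, N7, O1, C3 and back to N9. The formal charges on N7 and O1 are gone. The geometries come from B3LYP-D3(BJ)/def2-SVP and stay the same at both levels; by reaction energy is meant the difference between the separate, relaxed molecules of the two sides; the energies are electronic, in the gas phase. This step's reaction energy reads -23.1 kcal/mol at B3LYP-D3(BJ)/def2-SVP and -16.8 kcal/mol at B3LYP-D3(BJ)/def2-TZVP, a shift of +6.3 kcal/mol. Over 73 counted steps of this class, the same change of level shifts the reaction energy by +7.7 kcal/mol in the median, by +6.9 kcal/mol to +9.6 kcal/mol in eight of ten; among those counted, this step lies under that span. As to a further step of the class, its reaction energy at B3LYP-D3(BJ)/def2-SVP plus 7.7 kcal/mol stands for the one at B3LYP-D3(BJ)/def2-TZVP, usually to within 1.9 kcal/mol (how far the span above reaches from its median); the margin is on the shift between the two levels alone, not on how accurate either level is. On this step: -23.1 kcal/mol plus 7.7 kcal/mol gives -15.4 kcal/mol; the value computed at B3LYP-D3(BJ)/def2-TZVP is -16.8 kcal/mol, 1.4 kcal/mol away, inside the margin; since the margin is the span's longer side, a step beyond the end nearer the median can still lie inside it.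

How often such an estimate holds was counted on some computed cases of the class; for further cases it may hold less often.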